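Both reactions start from the same molecule, `[S-:6][N+:8]#[C:9]c1ccccc1`, a nitrile sulfide with a phenyl ring on C9 and a terminal sulfur, S6, joined through N8. Its partner is an alkene with one substituent: `[CH2:2]=[CH:5]C1CCC1` bears a cyclobutyl group on C5, and `[CH2:2]=[CH:5]C1CC1` bears a cyclopropyl group on the same atom, while C2 at the other end of each alkene is a bare methylene. The two reactions as drawn are `c1ccc([C:9]#[N+:8][S-:6])cc1.C1CC([CH:5]=[CH2:2])C1>>c1ccc([C:9]2=[N:8][S:6][CH2:2][C@@H:5]2C2CCC2)cc1` and `c1ccc([C:9]#[N+:8][S-:6])cc1.C1CC1[CH:5]=[CH2:2]>>c1ccc([C:9]2=[N:8][S:6][CH2:2][C@H:5]2C2CC2)cc1`. In both, C9-C5 and S6-C2 form in the same step, a new ring closes, N8-C9 drops from a triple to a double bond and C5-C2 drops to a single bond. The one change is the size of the ring on C5, an atom that gains a bond; that ring's own bonds are drawn alike on both sides.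

From the structures alone, the forecaster reasoned that neither ring would lie in the path of a forming bond, and that each would act as a plain saturated carbon substituent. The bent bonds of the three-membered ring should overlap slightly with the alkene pi system and should make the vinyl unit a slightly better partner for the electrophilic carbon of the dipole. That overlap would be partly lost as C5 pyramidalises on the way to the transition state. The smaller ring should also press less on the phenyl group on C9 as C9-C5 forms, and it would have fewer low-lying conformations to lose. The four-membered ring was expected to turn freely about its bond to C5 and so to rotate out of the way. The forecaster concluded that these effects would be small and would partly cancel. The two barriers were expected to be about the same, with the cyclopropyl member marginally the lower.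

Unless something else is named, an energy here is an electronic energy at ωB97M-V/def2-TZVP on geometries from B3LYP-D3(BJ)/def2-SVP in the gas phase and a barrier is counted from the separated molecules. The blind forecast that the two barriers would come out about the same does not hold: the barrier in electronic energy above the separated molecules at ωB97M-V/def2-TZVP//B3LYP-D3(BJ)/def2-SVP in the gas phase for the cyclopropyl member, 10.8 kcal/mol, is higher than that for the cyclobutyl member, 9.2 kcal/mol. As for the size, the blind forecast of 0.7 kcal/mol for the gap between the two barriers in electronic energy above the separated molecules at ωB97M-V/def2-TZVP//B3LYP-D3(BJ)/def2-SVP in the gas phase came out 0.9 kcal/mol too small. In the calculation, the barrier in electronic energy above the separated molecules at ωB97M-V/def2-TZVP//B3LYP-D3(BJ)/def2-SVP in the gas phase of the cyclobutyl member lies 1.6 kcal/mol below that of the cyclopropyl member.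

The varied group stands on C5. The bonds to ask about are then C9-C5 at that atom and S6-C2 at the other end of the alkene. By bond order is meant the Wiberg bond order in the IAO basis, at B3LYP-D3(BJ)/def2-SVP. The two members are about the same in the C9-C5 distance, the S6-C2 distance, the mean share of their change in bond order that the two forming bonds have made and the synchronicity, all at the transition state. C9-C5 and S6-C2 are about equally far along at the transition state of the cyclopropyl member. The transition state is early in both members. At the product end, the reaction energy in electronic energy between the separate, relaxed molecules of the two sides at ωB97M-V/def2-TZVP//B3LYP-D3(BJ)/def2-SVP in the gas phase for the cyclopropyl member, -50.6 kcal/mol, and that for the cyclobutyl member, -51.5 kcal/mol, are about the same. Back at the barriers, the barrier in electronic energy above the separated molecules at B3LYP-D3(BJ)/def2-SVP in the gas phase for the cyclopropyl member, 7.0 kcal/mol, is higher than that for the cyclobutyl member, 4.7 kcal/mol.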